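`[Pd:4]<-1([Br:5])(<-[C:3]2N(C(=C(C)N2C)C)C)(<-[CH:1](=[CH2:6]1)C(=O)OC)[c:2]1c(S(N)(=O)=O)cc2S(=O)(N(C)[C@@H](Nc2c1)C)=O`

The organic partner is an aryl ring bound to Pd4 through C2, together with methyl acrylate, held side-on on the same metal through C1 and C6. The aryl ring carries a sulfamoyl group on the carbon next to C2, and it is fused to a six-membered ring holding a sulfonyl group, a methylated nitrogen, a stereogenic carbon bearing methyl and an amine nitrogen. C1 carries the methyl ester, and C6 is the terminal methylene carbon of the alkene. The step reads as follows: `[Pd:4]<-1([Br:5])(<-[C:3]2N(C(=C(C)N2C)C)C)(<-[CH:1](=[CH2:6]1)C(=O)OC)[c:2]1c(S(N)(=O)=O)cc2S(=O)(N(C)[C@@H](Nc2c1)C)=O>>[Pd:4]1<-2(<-[c]3(S(=O)(N)=O)cc4c(c[c:2]32[CH2:6][C@@H:1]1C(=O)OC)N[C@@H](C)N(S4(=O)=O)C)([Br:5])<-[C:3]1N(C(=C(C)N1C)C)C`. What happens here is the shift of an aryl carbon from palladium to a bound alkene. The ligands on Pd4 at the start include a tetramethyl imidazolylidene carbene and bromide. With the aryl carbon and the alkene, these fill the coordination sphere of Pd4. The source of both energies and geometries is OrbMol v2, a neural network potential. In the drawing C2-C6 forms while Pd4-C6 breaks and Pd4-C2 loosens.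

The forecaster saw the drawing, the kind of step, the method and a note on the starting form, and no number. The forecaster read the alkene as sitting beside the aryl group and opposite the strongly donating carbene. Little rotation of the alkene seemed necessary, so it took the barrier to be mostly the cost of the migration itself, and it liked the regiochemistry, with the aryl group attacking the unsubstituted terminus while the metal stayed on the ester-bearing carbon and gained an enolate-like bond. A neutral complex, with bromide and the carbene both feeding in electron density, offered a less electrophilic metal than a cationic one, and the alkene seemed only weakly activated. The sulfonyl groups made the aryl group a poorer migrating partner, and the neighbouring sulfonamide added some crowding as the ring turned upright, although the acceptor ester helped the alkene take up the aryl group, and on balance it settled on a middling barrier. It reasoned that turning a weak alkene bond and a pi bond into a carbon-carbon sigma bond pointed to a clearly exothermic step, tempered by the new alkyl lying opposite the carbene and by a vacated site filled only weakly by the side-on hold of the arene. At the transition state it pictured a fairly ordinary forming bond, and a metal bond to the migrating carbon stretched only a little, the metal keeping contact with that carbon.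

The calculated path can now be set beside that reasoning. The forming bond comes first. C2-C6 moves from 2.72 Å in the first minimum to 1.95 Å at the transition state and to 1.51 Å in the second minimum. The guess for C2-C6 in the transition structure, 2.00 Å, turned out 0.05 Å too long. Next comes the bond from the metal to the migrating carbon. Pd4-C2 passes from 2.03 Å in the first minimum to 2.12 Å in the transition structure. The forecast of 2.07 Å for Pd4-C2 at the saddle lay 0.05 Å too short. In the first minimum Pd4-C6 is 2.32 Å, at the transition state 2.32 Å, in the second minimum 2.81 Å. C1-C6 comes to 1.43 Å at the transition state, against 1.35 Å in the first minimum and 1.53 Å in the second minimum. Pd4-C1 is 2.10 Å both at the transition state and in the second minimum. At the transition state Pd4-Br5 stands at 2.45 Å; it is 2.52 Å in the first minimum and 2.43 Å in the second minimum. At the transition state Pd4-C3 reads 2.05 Å; it is 2.00 Å in the first minimum and 2.07 Å in the second minimum. The ring that moved stays on Pd4 at the end, side-on through C2 and its neighbour. On Pd4, C2 lies opposite Br5 at the start and C1 opposite C3 at the end, and no rearranged form was examined. At the start the alkene already lies near the plane of the other ligands, and the cost of turning it from an upright form is not counted. OrbMol v2 approximates ωB97M-V/def2-TZVPD, and a small network taught at this level on similar steps corrected its electronic energies. The energies can now be stated. Counting starts at the first minimum, with gas-phase electronic energy. The step has to cross a 16.3 kcal/mol barrier. The path was traced from a single initial conformer. The forecast of 18.0 kcal/mol for the barrier lay 1.7 kcal/mol too high. Counted from the start, the final form is 1.2 kcal/mol lower. On end minus start the forecaster named -10.0 kcal/mol, which is 8.8 kcal/mol too low. Only this step of the cycle was computed.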